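`N#CC[C:8](CC#N)=[S+:9][O-:4].c1coc(C[C:7]#[CH:2])n1>>N#CC[C:8]1(CC#N)[S:9][O:4][C:7](Cc2ncco2)=[CH:2]1`

`N#CC[C:8](CC#N)=[S+:9][O-:4].FC(F)(F)C[C:7]#[CH:2]>>N#CC[C:8]1(CC#N)[S:9][O:4][C:7](CC(F)(F)F)=[CH:2]1`

The two reactions drawn here belong to one class: read from left to right, each is a 1,3-dipolar cycloaddition of a sulfine (a thiocarbonyl oxide) to an alkyne.

The one change between the two structures is a single group on the alkyne: the oxazol-2-yl member carries an oxazole ring, joined through the ring carbon that stands between its oxygen and its nitrogen, and the trifluoromethyl member carries a carbon with three fluorines. The sulfine partner is the same in both. Its central carbon, C8, bears two cyanomethyl arms and is double-bonded to S9, and S9 carries O4; as drawn, S9 has the positive charge and O4 the negative one. The alkyne is terminal: C2 holds the hydrogen, and C7 is the inner carbon. In both members two bonds form, C8-C2 and O4-C7, and no bond breaks outright. C8-S9 drops to a single bond, and C2-C7 drops to a double bond. The changed group stands on no reacting atom: it sits on the methylene carbon attached to C7, one atom away from an atom that takes on a new bond. Each product holds a five-membered ring of C8, S9, O4, C7 and C2, with its double bond between C7 and C2. The two cyanomethyl arms stay on C8, and the methylene carbon with the changed group stays on C7.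

Each structure is the one optimised at B3LYP-D3(BJ)/def2-SVP, whatever the level of its energy; at 1.0 kcal/mol or less a gap counts as too close to call; the kind of energy and the medium stay the same throughout: electronic energy, in the gas phase; for either member a barrier is the height above the separated molecules.

At B3LYP-D3(BJ)/def2-SVP, the oxazol-2-yl member has a barrier of 6.9 kcal/mol and the trifluoromethyl member one of 10.2 kcal/mol; the gap is 3.3 kcal/mol, and the lower barrier is the oxazol-2-yl member's.

The oxazol-2-yl member's barrier stands at 17.5 kcal/mol and the trifluoromethyl member's at 19.9 kcal/mol at ωB97M-V/def2-TZVP; the gap is 2.4 kcal/mol, and the lower barrier is the oxazol-2-yl member's.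

The barriers move by +10.6 kcal/mol for the oxazol-2-yl member and by +9.7 kcal/mol for the trifluoromethyl member between B3LYP-D3(BJ)/def2-SVP and ωB97M-V/def2-TZVP; with its sign, as the trifluoromethyl member's barrier less the oxazol-2-yl member's, the gap reads +3.3 kcal/mol and then +2.4 kcal/mol: a move of 0.9 kcal/mol.

For the 562 pairs counted in this class, which 457 reactions make up, barriers move by 10.3 kcal/mol in the median, gaps by 0.5 kcal/mol, each taken without its sign; in eight of ten pairs the gap moves by 1.1 kcal/mol at most; counted over the 276 pairs whose gap is called at B3LYP-D3(BJ)/def2-SVP: the same order at ωB97M-V/def2-TZVP in 214, the other order in none, too close to call in 62; the count takes in this pair too.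

Turning to a further pair of the class, what the gap is at B3LYP-D3(BJ)/def2-SVP serves as the estimate at ωB97M-V/def2-TZVP, and eight of ten stay within 1.1 kcal/mol of that; a barrier by itself moves by 10.3 kcal/mol in the median, at least twice as far as a gap (0.5 kcal/mol); how true either level is lies outside these numbers.

Worked on this pair: a move of 0.9 kcal/mol, within the allowance of 1.1 kcal/mol; the pair's order holds: the oxazol-2-yl member has the lower barrier at B3LYP-D3(BJ)/def2-SVP and at ωB97M-V/def2-TZVP.

How often such an estimate holds was counted on some computed cases of the class; for further cases it may hold less often.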